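In `C/[N+:6]([O-:2])=[CH:4]/c1cccc(C#N)c1.FC(F)(F)[C:9]#[CH:7]>>C[N:6]1[O:2][C:9](C(F)(F)F)=[CH:7][C@@H:4]1c1cccc(C#N)c1`, the bonds to be made are C4-C7 and O2-C9. C4 carries a hydrogen and the phenyl ring with its cyano group, and it is joined to N6, which bears a methyl group and O2. C7 is the terminal alkyne carbon with its hydrogen, and C9 carries the trifluoromethyl group. On the left, N6 holds a formal positive charge and O2 a formal negative charge; on the right, both formal charges are gone. C4-N6 drops to a single bond, and C7-C9, drawn triple on the left, is drawn double on the right. The product is a ring of five atoms, running N6, O2, C9, C7, C4 and back to N6. As drawn, from left to right, this step is a 1,3-dipolar cycloaddition of a nitrone to an alkyne.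

The geometries come from one level. The saddle point and the minima on both sides were optimised at B3LYP-D3(BJ)/def2-SVP, and each further level discussed here is a single point on those structures. At the saddle point the reacting atoms form a ring of five atoms. Two questions remain open. How high does this step stand above the separated molecules? And how far does that number differ from one level to another?

For what comes next, unless the sentence names something else, read every energy as electronic energy at B3LYP-D3(BJ)/def2-SVP in the gas phase and every barrier as measured from the separated molecules. The differences between levels are taken up ahead of the barriers themselves. One single point keeps the functional of the geometry's level and changes the basis set. Set against B3LYP-D3(BJ)/def2-SVP, B3LYP-D3(BJ)/def2-TZVP//B3LYP-D3(BJ)/def2-SVP raises the barrier, counted from the separated molecules, by 5.3 kcal/mol; both barriers are in electronic energy in the gas phase. The other single point differs from the geometry's level in both functional and basis set. Set against B3LYP-D3(BJ)/def2-SVP, M06-2X/6-311+G(d,p)//B3LYP-D3(BJ)/def2-SVP raises the barrier, counted from the separated molecules, by 3.2 kcal/mol; both barriers are in electronic energy in the gas phase.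

Now the barriers themselves, in that order. For this step, the calculation gives a barrier that comes to 7.1 kcal/mol above the separated molecules, in electronic energy at B3LYP-D3(BJ)/def2-SVP in the gas phase. The single point with the changed basis set yields a barrier that comes to 12.4 kcal/mol above the separated molecules, in electronic energy at B3LYP-D3(BJ)/def2-TZVP//B3LYP-D3(BJ)/def2-SVP in the gas phase. The single point that differs in both functional and basis set returns a barrier that comes to 10.3 kcal/mol above the separated molecules, in electronic energy at M06-2X/6-311+G(d,p)//B3LYP-D3(BJ)/def2-SVP in the gas phase.

What separates the two sides of the reaction, level by level? The starting point is a reaction energy that comes to -47.2 kcal/mol between the separate, relaxed molecules of the two sides, in electronic energy at B3LYP-D3(BJ)/def2-SVP in the gas phase. With the changed basis set, the step has a reaction energy that comes to -40.6 kcal/mol between the separate, relaxed molecules of the two sides, in electronic energy at B3LYP-D3(BJ)/def2-TZVP//B3LYP-D3(BJ)/def2-SVP in the gas phase. The single point that differs in both functional and basis set assigns it a reaction energy that comes to -49.2 kcal/mol between the separate, relaxed molecules of the two sides, in electronic energy at M06-2X/6-311+G(d,p)//B3LYP-D3(BJ)/def2-SVP in the gas phase.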